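Question: what does the step `COC(=O)[C:2]#[N+:3][N-:5]C.Fc1ccc([C:8]#[CH:9])cc1>>COC(=O)[c:2]1[n:3][n:5](C)[c:8](-c2ccc(F)cc2)[cH:9]1` change in its structures as drawn, and what margin belongs on a further step of its class?

As drawn, from left to right, this step is a 1,3-dipolar cycloaddition of a nitrile imine to an alkyne.

At the carbon end of the dipole, C2 carries a methyl ester group, bonded through the ester's carbonyl carbon, and at the nitrogen end, N5 carries a methyl group. At the alkyne, C8 carries a phenyl ring with fluorine at the para position, and C9 carries one hydrogen. The left side holds two molecules. The first, `C[N-:5][N+:3]#[C:2]C(=O)OC`, is an open chain in which the carbonyl carbon, C2, N3, N5 and the methyl carbon are connected in that order, with C2 triple-bonded to N3, N3 singly bonded to N5, a formal positive charge on N3 and a formal negative charge on N5. The second, `[CH:9]#[C:8]c1ccc(F)cc1`, is a terminal alkyne, with C9 triple-bonded to C8. The right side holds one molecule, `COC(=O)[c:2]1[cH:9][c:8](-c2ccc(F)cc2)[n:5](C)[n:3]1`, a pyrazole with no formal charges. Its five-membered ring runs through C2, N3, N5, C8 and C9 and back to C2. Two bonds form: C2-C9 joins the ester-bearing carbon to the hydrogen-bearing alkyne carbon, and N5-C8 joins the methyl-bearing nitrogen to the aryl-bearing alkyne carbon. The methyl group on N5 and the aryl group on C8 stand on adjacent ring atoms, and the ring hydrogen on C9 lies between C2 and C8. Neither triple bond remains: the atom pairs C2-N3 and C9-C8 are ring bonds of the pyrazole.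

By reaction energy is meant the difference between the separate, relaxed molecules of the two sides; the energies are electronic, in the gas phase; the two levels differ in how the energy is computed, not in the structures: the geometries are those of B3LYP-D3(BJ)/def2-SVP. From B3LYP-D3(BJ)/def2-SVP to B3LYP-D3(BJ)/def2-TZVP this step's reaction energy goes from -112.6 kcal/mol to -103.9 kcal/mol; that is a shift of +8.7 kcal/mol. In this class, with 384 steps counted, the median shift is +8.7 kcal/mol and eight of ten fall between +7.9 kcal/mol and +10.2 kcal/mol; this step is among those counted and lies inside that span. For a further step in this class, its reaction energy at B3LYP-D3(BJ)/def2-SVP plus 8.7 kcal/mol stands for the one at B3LYP-D3(BJ)/def2-TZVP, allowing 1.5 kcal/mol (how far that span reaches from its median); the margin is on the shift between the two levels alone, not on how accurate either level is. On this step -112.6 kcal/mol plus 8.7 kcal/mol gives -103.9 kcal/mol, which is the value computed at B3LYP-D3(BJ)/def2-TZVP to the tenth.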